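Let us begin with what the two paths share. Both start from the same pair of molecules on our board, the terminal alkyne `[CH:8]#[C:6]COC(=O)OC` and the sulfur compound `C[S:1][OH:9]`. Both end in a product where sulfur carries its methyl group, its oxygen and a new bond to carbon. In each path two bonds form and one breaks, all in the same step. O9-H9 breaks, S1 bonds to one alkyne carbon, H9 goes to the other, the triple bond between those carbons ends as a double bond, and S1-O9 rises from a single to a double bond.

The fork lies in which alkyne carbon takes which atom. C6 carries the methylene group that leads on to the carbonate, and C8 is the terminal carbon with its own hydrogen. We draw one way first: `COC(=O)OC[C:6]#[CH:8].C[S:1][OH:9]>>COC(=O)OC[C:6](=[CH2:8])[S@@:1](C)=[O:9]`. Here C6-S1 forms and C8-H9 forms, leaving C8 as a methylene end. Its name is the sulfur at more substituted carbon path. Now the other way: `COC(=O)OC[C:6]#[CH:8].C[S:1][OH:9]>>COC(=O)OC/[CH:6]=[CH:8]/[S@:1](C)=[O:9]`. Here C8-S1 forms and C6-H9 forms, and sulfur ends up on the terminal carbon. Its name is the sulfur at less substituted carbon path.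

That gives us a few things to ask. Where along its path does each saddle point stand? How high does each one lie above the separated pair? Does either fork have the edge? And with both saddle points side by side, how far has each bond come, and where does the charge sit?

We need our yardstick for the bonds and charges: the charges are IAO charges and the bond orders are of Wiberg's kind, in the IAO basis, at B3LYP-D3(BJ)/def2-SVP. Taking position along the path, the transition state is early in both paths.

Now the heights. The setting, unless another is named: electronic energy, ωB97M-V/def2-TZVP//B3LYP-D3(BJ)/def2-SVP, the gas phase, with a barrier measured from the separated molecules. Both paths start from one zero, the same pair of molecules. Setting the two saddle points against it, the barrier in electronic energy above the separated molecules at ωB97M-V/def2-TZVP//B3LYP-D3(BJ)/def2-SVP in the gas phase on the sulfur at less substituted carbon path, 11.0 kcal/mol, and that on the sulfur at more substituted carbon path, 10.7 kcal/mol, are about the same. Put as a gap, the barrier in electronic energy above the separated molecules at ωB97M-V/def2-TZVP//B3LYP-D3(BJ)/def2-SVP in the gas phase of the sulfur at more substituted carbon path and that of the sulfur at less substituted carbon path lie 0.3 kcal/mol apart, which counts as about the same. For a verdict between the forks, the sulfur at more substituted carbon path and the sulfur at less substituted carbon path lie too close to name a winner.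

We turn to the saddle points themselves, one question at a time. The two paths are about the same in the mean share of their change in bond order that the three forming and breaking bonds have made, the charge on O9, the charge on H9 and the synchronicity, all at the transition state.

How do the three bonds stand against each other where sulfur goes to the terminal carbon? At the transition state of the sulfur at less substituted carbon path, C6-H9 is less advanced than C8-S1. Comparing the bonds again in pairs, at the transition state of the sulfur at less substituted carbon path, C8-S1 is further along than O9-H9, and at the transition state of the sulfur at less substituted carbon path, O9-H9 and C6-H9 are about equally far along. Turning to the two bonds at H9 on the other path, C8-H9 and O9-H9 are about equally far along at the transition state of the sulfur at more substituted carbon path.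

Where does the charge sit on the two alkyne carbons? The fork with sulfur on C6 shows C8 with a charge of -0.34 e at the transition state of the sulfur at more substituted carbon path and C6 with a charge of -0.05 e. The fork with sulfur on C8 shows C8 with a charge of -0.22 e at the transition state of the sulfur at less substituted carbon path and C6 with a charge of -0.19 e. At sulfur itself, the charge on S1 at the transition state of the sulfur at less substituted carbon path, 0.66 e, is more positive than that at the transition state of the sulfur at more substituted carbon path, 0.62 e.

What about the products? For the two ends of the step, the reaction energy in electronic energy between the separate, relaxed molecules of the two sides at ωB97M-V/def2-TZVP//B3LYP-D3(BJ)/def2-SVP in the gas phase on the sulfur at less substituted carbon path, -33.4 kcal/mol, and that on the sulfur at more substituted carbon path, -34.0 kcal/mol, are about the same. Another pair of barriers comes from the level of the geometry optimisation, where the barrier in electronic energy above the separated molecules at B3LYP-D3(BJ)/def2-SVP in the gas phase on the sulfur at less substituted carbon path, 5.3 kcal/mol, and that on the sulfur at more substituted carbon path, 4.4 kcal/mol, are about the same.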